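In `C[C@@H:5]1[O:2][CH:9]=[C:8]1C1OCCO1>>C/[CH:5]=[C:8](\C1OCCO1)[CH:9]=[O:2]`, a methyl group sits on C5, a dioxolane ring sits on C8 through the carbon between its two oxygens, and C9 carries one hydrogen.

The step drawn here, read from left to right, is a four-electron ring opening of a 2H-oxete.

What is the molecule on the left? The reactant `C[C@@H]1OC=C1C1OCCO1` is a four-membered cyclic enol ether: one oxygen and three carbons make up the ring, and a carbon-carbon double bond lies inside it. Its saturated ring carbon is a stereocentre, drawn in one configuration.

And the molecule on the right? The product `C/C=C(/C=O)C1OCCO1` is an open-chain aldehyde with a carbon-carbon double bond next to its carbonyl group.

Which bond is gone? O2-C5 breaks, and this is the one sigma bond drawn as lost.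

Which bonds are new on the product side? C8-C5 rises to a double bond and O2-C9 rises to a double bond, while C9-C8 drops to a single bond.

What stands at the reacting atoms on the product side? C5 is now an alkene carbon, and the stereocentre of the reactant is gone. O2 and C9 make up the aldehyde group on C8. The new carbon-carbon double bond has a drawn geometry: the methyl group on C5 stands cis to the dioxolane ring on C8 and trans to the aldehyde group.

Everything here is at B3LYP-D3(BJ)/def2-SVP in the gas phase, the geometries and harmonic frequencies too; in this class one molecule becomes another; for both reaction energies the reactant side's energy is taken off the product side's: a difference between the reactant and the product, each at its lowest located minimum. The correction of this step is -0.9 kcal/mol: its reaction energy is -27.7 kcal/mol in electronic energy and -28.6 kcal/mol with zero-point energy. With the count of molecules unchanged no vibration is won from free motion or lost to it; each vibration holds zero-point energy even at absolute zero, and the correction comes from how stiff the vibrations are on either side. Across all classes, over 14,077 computed steps in which one molecule becomes another (none larger than 26 non-hydrogen atoms), the middle one of the corrections is 0.0 kcal/mol; four in five stay between -0.9 kcal/mol and +1.8 kcal/mol; for a step whose class is not counted, that gives: the electronic reaction energy as it stands, margin 1.8 kcal/mol. Within the class, over 319 counted steps, the correction has its median at -0.5 kcal/mol; -0.9 kcal/mol to -0.2 kcal/mol holds four of five; this step lies at the lower end of that range. The reaction energy with zero-point energy of a further step of this class is estimated by its electronic reaction energy less 0.5 kcal/mol, the margin being 0.4 kcal/mol, that range's farthest reach from its median; a margin here is on the correction alone, not on the reaction energy's own accuracy. On this step the coarser rule adds nothing: -27.7 kcal/mol against -28.6 kcal/mol computed, 0.9 kcal/mol apart, inside the coarser rule's margin of 1.8 kcal/mol. The class's rule, worked likewise: -27.7 kcal/mol less 0.5 kcal/mol gives -28.2 kcal/mol, 0.4 kcal/mol from the computed -28.6 kcal/mol, inside the class's margin of 0.4 kcal/mol; the nearer estimate is the class's.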